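The ring of atoms in which the bonds change belongs to the saddle point of this reaction: `C=[C:6]=[CH2:7].C[CH2:9][CH3:1]>>C=[CH:6][CH3:7].C[CH:9]=[CH2:1]`. This step is classed by the bonds that change in it: two carbon-hydrogen bonds form, two carbon-hydrogen bonds break, a carbon-carbon single bond becomes a double bond and a carbon-carbon double bond becomes a single bond; the other members are steps that start from two molecules, taken from a public data set and computed anew, that share this pattern. The class takes in which changing bonds share an atom and leaves out all else in a structure; in size the members go up to 10 non-hydrogen atoms.

On the bench drawing this is a plain pair of hydrocarbons, carbon and hydrogen alone, both neutral. One partner is allene, `C=[C:6]=[CH2:7]`: three carbons in a row, joined by two double bonds. Its central carbon C6 carries no hydrogen and stands between C7, a methylene end, and a second methylene end without a label. The other partner is propane, `C[CH2:9][CH3:1]`. Its central carbon C9 bears H9, a second hydrogen and an unlabelled methyl group. Its neighbour C1 is a methyl carbon, and H1 is one of the three hydrogens there. C6 and C7, the carbons that receive hydrogen, are bonded to each other, as are C9 and C1, the carbons that give it up. At the saddle point the six atoms of the ring run C6, C7, H1, C1, C9, H9 and back to C6. The bond C1-H1 breaks and C7-H1 forms; C9-H9 breaks and C6-H9 forms. C9-C1 rises to a double bond, and C7-C6 drops to a single bond. Out of allene comes propene, in which C6 bears the former H9 and C7 is a methyl carbon bearing the former H1; out of propane comes a second propene, with C9 and C1 as the carbons of its double bond.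

In this class two molecules meet at the saddle point; level, geometries and harmonic frequencies: B3LYP-D3(BJ)/def2-SVP; ideal gases, 298.15 K, 1 atm each; barriers count from the separated molecules. To the electronic barrier are added the changes in zero-point energy and thermal enthalpy and the entropy term, which is minus the temperature times the change in entropy. The electronic barrier of this step, 41.9 kcal/mol, becomes 49.4 kcal/mol in free energy: the correction amounts to +7.5 kcal/mol. The entropy term alone comes to +11.2 kcal/mol: at the saddle point two molecules move as one unit, and free motion has turned into vibration. 74 of this class's steps give a median correction of +8.1 kcal/mol; their middle four fifths span +7.2 kcal/mol to +9.0 kcal/mol; the step told here lies inside that range. For a further step of the class: its electronic barrier plus 8.1 kcal/mol, margin 0.9 kcal/mol: enough in at least four of five counted steps. Applied here the rule yields 50.0 kcal/mol, the calculation 49.4 kcal/mol; that leaves 0.6 kcal/mol, which is inside the margin. With the geometries unchanged, a better level, ωB97M-V/def2-TZVP, gives this step an electronic barrier of 50.9 kcal/mol.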